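`Br[c:6]1o[cH:9][cH:7][cH:3]1.O=C1C=CC(=O)[CH:1]=[C:8]1Cl`

Ring first: at the saddle point the reacting atoms form a ring of six atoms, running C6, C3, C7, C9, C8, C1, in `Br[c:6]1o[cH:9][cH:7][cH:3]1.O=C1C=CC(=O)[CH:1]=[C:8]1Cl>>O=C1C=CC(=O)[C@H:1]2[C@:6]3(Br)O[C@@H:9]([CH:7]=[CH:3]3)[C@@:8]12Cl`. As drawn, from left to right, this step is a Diels-Alder reaction.

Reading the drawing: the five-membered ring carries bromine on C6, and its oxygen links C6 to C9. In the six-membered ring of the other partner, C8 carries chlorine and C1 carries hydrogen. Two bonds form, C6-C1 and C9-C8. No bond breaks as drawn. C3-C7 rises to a double bond. C6-C3 drops to a single bond, C7-C9 drops to a single bond, and C1-C8 drops to a single bond. Bromine stays on C6, chlorine stays on C8, and the oxygen stays between C6 and C9. The transition state is endo.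

The saddle point and the minima on both sides were optimised at B3LYP-D3(BJ)/def2-SVP, and every other level here is a single point on those structures. What becomes of the barrier at PBE0-D3(BJ)/def2-SVP? At PBE0-D3(BJ)/def2-TZVP? At ωB97X-D/def2-TZVP? And does the sign of the reaction energy stay the same across all of them? Note for later: what follows is electronic energy at B3LYP-D3(BJ)/def2-SVP in the gas phase, with each barrier counted from the separated molecules, wherever nothing else is named.

Shifts before values. A swap of functional at the basis set of the geometry comes up front: from B3LYP-D3(BJ)/def2-SVP to PBE0-D3(BJ)/def2-SVP//B3LYP-D3(BJ)/def2-SVP the barrier, counted from the separated molecules, falls by 4.4 kcal/mol; both barriers are in electronic energy in the gas phase. Then the basis set of that single point changes as well: from B3LYP-D3(BJ)/def2-SVP to PBE0-D3(BJ)/def2-TZVP//B3LYP-D3(BJ)/def2-SVP the barrier, counted from the separated molecules, moves by 0.4 kcal/mol: the two values count as about the same; both barriers are in electronic energy in the gas phase. The final level brings in a third functional: from B3LYP-D3(BJ)/def2-SVP to ωB97X-D/def2-TZVP//B3LYP-D3(BJ)/def2-SVP the barrier, counted from the separated molecules, rises by 6.2 kcal/mol; both barriers are in electronic energy in the gas phase.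

Now the barriers themselves, in that same order of levels. With the saddle point and the minima on both sides kept as optimised at B3LYP-D3(BJ)/def2-SVP, the barrier in electronic energy above the separated molecules in the gas phase comes to 15.1 kcal/mol at B3LYP-D3(BJ)/def2-SVP, 10.7 kcal/mol at PBE0-D3(BJ)/def2-SVP, 14.7 kcal/mol at PBE0-D3(BJ)/def2-TZVP and 21.3 kcal/mol at ωB97X-D/def2-TZVP.

The other end of the step gets its own row, again level by level. The starting entry is a -5.9 kcal/mol reaction energy in electronic energy between the separate, relaxed molecules of the two sides at B3LYP-D3(BJ)/def2-SVP in the gas phase. Next comes a -14.1 kcal/mol reaction energy in electronic energy between the separate, relaxed molecules of the two sides at PBE0-D3(BJ)/def2-SVP//B3LYP-D3(BJ)/def2-SVP in the gas phase. After that stands a -9.5 kcal/mol reaction energy in electronic energy between the separate, relaxed molecules of the two sides at PBE0-D3(BJ)/def2-TZVP//B3LYP-D3(BJ)/def2-SVP in the gas phase. The row closes with a -6.1 kcal/mol reaction energy in electronic energy between the separate, relaxed molecules of the two sides at ωB97X-D/def2-TZVP//B3LYP-D3(BJ)/def2-SVP in the gas phase.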